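Take `C[C@:9](N)([OH:8])[CH2:3][C:4]#N>>C[C:9](N)=[CH2:3].N#[C:4][OH:8]` and read the labels: O8-C4 has to be made, and C3-C4 and C9-O8 have to be broken. What changes in this step is this: a carbon-oxygen bond forms, a carbon-carbon bond breaks, a carbon-oxygen bond breaks and a carbon-carbon single bond becomes a double bond; the class of this step holds steps that start from one molecule, taken from two public data sets and computed anew, that share one pattern of such changes with it. In the steps of one class the same bonds change and the same ones share an atom; the members have at most 10 non-hydrogen atoms.

The starting material is a small open-chain nitrile of seven non-hydrogen atoms, with one hydroxyl group, one amino group, one cyano group and no ring. C9 is a stereocentre and carries four different groups: a methyl group, the amino group, the hydroxyl oxygen O8 and the methylene carbon C3. C3 has two hydrogens and ties C9 to C4, the carbon of the cyano group, which is triple-bonded to its nitrogen and has no hydrogen. At the saddle point the reacting atoms C9, C3, C4 and O8 form a ring of four atoms. On the drawing this is a fragmentation: one molecule goes in and two come out. New in `[CH2:3]=[C:9](C)N` is the double bond: C9-C3 rises to a double bond, and the stereocentre at C9 is gone. New in `N#[C:4][OH:8]` is O8-C4: C4 now bears the hydroxyl oxygen where it once bore C3.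

Geometries from B3LYP-D3(BJ)/def2-SVP; on them electronic energies in the gas phase, barriers from the minimum at the reactant end of the path. This step's barrier is 69.2 kcal/mol at M06-2X/def2-TZVP and 65.9 kcal/mol at ωB97M-V/def2-TZVP: it moves by -3.3 kcal/mol. For that change the class's median is -2.2 kcal/mol over 343 steps computed alike; eight of ten lie between -3.1 kcal/mol and -0.5 kcal/mol; this step lies under the lower end of that span. Take the barrier at M06-2X/def2-TZVP of a next step computed alike and add the median of its class; the barrier at ωB97M-V/def2-TZVP should lie within 1.7 kcal/mol of that: in the class itself that held for eight of ten or more of the steps. This step's own barriers, 69.2 kcal/mol at M06-2X/def2-TZVP and 65.9 kcal/mol at ωB97M-V/def2-TZVP, differ by 3.3 kcal/mol; once the median is added the distance is 1.1 kcal/mol (the sum: 67.0 kcal/mol): within the allowance; the allowance is the longer of the span's two sides from the median, so a step beyond the end nearer the median can still lie within the allowance. This step is one of the 343 steps counted.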